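`C/[CH:2]=[CH:4]/[C:7](O)(O)[CH:3]=[CH2:6]`

Student: How high is the barrier of this fragmentation, and how does the number depend on the level at which it is evaluated?

Tutor: Start with the ring of atoms in which the bonds change. At the saddle point the reacting atoms form a ring of six: C2, H2, C6, C3, C7 and C4. The starting molecule is `C/[CH:2]=[CH:4]/[C:7](O)(O)[CH:3]=[CH2:6]`. C7 carries two hydroxyl groups and joins two alkenyl arms. One arm is the vinyl group, C3 and C6. The other is the propenyl group, where C4 is attached to C7 and C2 bears both H2 and a methyl group.

Now read the changes around that ring. H2-C2 breaks and C6-H2 forms, so the hydrogen crosses from one arm to the end of the other. C7-C4 breaks, and that cuts the molecule in two. C6-C3 drops to a single bond, and C7-C3 rises to a double bond. C2 and C4 end up joined by a triple bond. The fragments are `C#CC` and `CC=C(O)O`.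

What does it cost to reach this saddle point, and where do the products lie? To speak of energies we fix a convention: the level is B3LYP-D3(BJ)/def2-SVP in the gas phase and the energies are given in electronic energy, unless something else is named; a barrier is counted from the minimum at the reactant end of the path. For the step from end to end, the calculation finds a reaction energy of 25.2 kcal/mol in electronic energy between the minima at the two ends of the path at B3LYP-D3(BJ)/def2-SVP in the gas phase.

What do the other levels give for the climb? Taken one by one, with the saddle point and the minima on both sides kept as optimised at B3LYP-D3(BJ)/def2-SVP, the barrier in electronic energy above the minimum at the reactant end of the path in the gas phase comes to 61.9 kcal/mol at B3LYP-D3(BJ)/def2-SVP, 63.0 kcal/mol at B3LYP/def2-SVP and 69.1 kcal/mol at ωB97M-V/def2-TZVP. Between the geometry's own level and the last of these, in electronic energy in the gas phase, the change from B3LYP-D3(BJ)/def2-SVP to ωB97M-V/def2-TZVP//B3LYP-D3(BJ)/def2-SVP raises the barrier, counted from the minimum at the reactant end of the path, by 7.2 kcal/mol.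

And the reaction energy at the other two levels? One single-point evaluation yields a reaction energy of 23.6 kcal/mol in electronic energy between the minima at the two ends of the path at B3LYP/def2-SVP//B3LYP-D3(BJ)/def2-SVP in the gas phase. The remaining one yields a reaction energy of 25.8 kcal/mol in electronic energy between the minima at the two ends of the path at ωB97M-V/def2-TZVP//B3LYP-D3(BJ)/def2-SVP in the gas phase.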